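The azide `[N-:1]=[N+:5]=[N:2]c1ccccc1Cl` and the alkene `CO/[CH:4]=[CH:7]/[N+](=O)[O-]` can join in two ways, and the fork lies in how their ends are paired. In the azide, N2 carries the chlorophenyl ring, N5 is the central nitrogen and N1 is the terminal nitrogen; as drawn, N5 bears a positive formal charge and N1 a negative one. In the alkene, C4 carries the methoxy group and C7 the nitro group. Each alkene carbon needs a nitrogen partner, and the azide offers two ends, N2 and N1. There are two possible pairings.

One path puts the nitro-bearing carbon at the substituted nitrogen: N2-C7 forms and N1-C4 forms, as in `Clc1ccccc1[N:2]=[N+:5]=[N-:1].CO/[CH:4]=[CH:7]/[N+](=O)[O-]>>CO[C@@H:4]1[N:1]=[N:5][N:2](c2ccccc2Cl)[C@H:7]1[N+](=O)[O-]`. The other path puts the nitro-bearing carbon at the terminal nitrogen: N2-C4 forms and N1-C7 forms, as in `Clc1ccccc1[N:2]=[N+:5]=[N-:1].CO/[CH:4]=[CH:7]/[N+](=O)[O-]>>CO[C@H:4]1[N:2](c2ccccc2Cl)[N:5]=[N:1][C@@H:7]1[N+](=O)[O-]`.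

The two products share a great deal. Each contains a five-membered ring built from N1, N5, N2, C4 and C7, and the formal charges of the azide are gone from that ring. On each path, C4-C7 drops to a single bond and N2-N5 drops to a single bond. The difference lies in the neighbours: one product has the nitro-bearing carbon attached to the aryl-bearing nitrogen and the methoxy-bearing carbon attached to the terminal nitrogen, and the other has these two carbons exchanged.

Several questions are open. How long are the two new bonds at each transition state, and how far have they come? How high is each barrier, and which path has the lower one? Do the two transition states lie at the same place along their paths?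

Begin with the path that has the nitro-bearing carbon at the substituted nitrogen. The reacting atoms form a ring of five at the saddle point, and the optimised structure has 2.07 Å for N2-C7 and 2.00 Å for N1-C4 at the transition state of the nitro-bearing carbon at substituted nitrogen path. Throughout this discussion, bond orders are Wiberg bond orders in the IAO basis, at B3LYP-D3(BJ)/def2-SVP. On that scale, N2-C7 stands at 36% of its change in bond order at the transition state of the nitro-bearing carbon at substituted nitrogen path, and N1-C4 stands at 46% of its change in bond order.

The other path also passes through a ring of five reacting atoms, and its optimised structure has 2.05 Å for N2-C4 and 2.09 Å for N1-C7 at the transition state of the nitro-bearing carbon at terminal nitrogen path. Here N2-C4 stands at 38% of its change in bond order, and N1-C7 stands at 39% of its change in bond order.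

With both structures described, the energies come next. What follows is electronic energy at ωB97M-V/def2-TZVP on geometries from B3LYP-D3(BJ)/def2-SVP in the gas phase, with each barrier counted from the separated molecules, wherever nothing else is named. Setting the two saddle points side by side, going from the nitro-bearing carbon at terminal nitrogen path to the nitro-bearing carbon at substituted nitrogen path raises the barrier in electronic energy above the separated molecules at ωB97M-V/def2-TZVP//B3LYP-D3(BJ)/def2-SVP in the gas phase by 3.6 kcal/mol, from 17.5 kcal/mol to 21.1 kcal/mol. In the calculation, the nitro-bearing carbon at terminal nitrogen path is favoured over the nitro-bearing carbon at substituted nitrogen path, of the paths computed.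

What distinguishes the two transition states? The pair of new bonds within each structure is the place to start. N2-C7 at the transition state of the nitro-bearing carbon at substituted nitrogen path, 2.07 Å, is longer than N1-C4, 2.00 Å. On the other path, N2-C4 at the transition state of the nitro-bearing carbon at terminal nitrogen path, 2.05 Å, is shorter than N1-C7, 2.09 Å.

Where does each saddle point lie along its own path? The transition state of the nitro-bearing carbon at substituted nitrogen path is central, whereas the transition state of the nitro-bearing carbon at terminal nitrogen path is early.

Now the two products. The reaction energy in electronic energy between the separate, relaxed molecules of the two sides at ωB97M-V/def2-TZVP//B3LYP-D3(BJ)/def2-SVP in the gas phase on the nitro-bearing carbon at substituted nitrogen path, -29.2 kcal/mol, is lower than that on the nitro-bearing carbon at terminal nitrogen path, -27.3 kcal/mol.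

One further comparison concerns the method used for the geometries, and here the barrier in electronic energy above the separated molecules at B3LYP-D3(BJ)/def2-SVP in the gas phase on the nitro-bearing carbon at substituted nitrogen path, 16.6 kcal/mol, is higher than that on the nitro-bearing carbon at terminal nitrogen path, 13.2 kcal/mol.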